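`C/C=[C:5](C)/[C:2](=[CH:1]/N)[NH2:8]`

C5-C1 is the bond to be made and C2-C5 the bond to be broken in `C/C=[C:5](C)/[C:2](=[CH:1]/N)[NH2:8]>>C/C=[C:5](\C)[CH:1](N)[C-:2]=[NH2+:8]`. What changes in this step is this: a carbon-carbon bond forms, a carbon-carbon bond breaks, a carbon-nitrogen single bond becomes a double bond and a carbon-carbon double bond becomes a single bond; the class of this step holds steps that start from one molecule, taken from a public data set and computed anew, that share one pattern of such changes with it. For the class it counts which bonds change and which of them share an atom, nothing else in the molecule; no member has more than 10 non-hydrogen atoms. The reactant is an open-chain diene of eight non-hydrogen atoms. C2 and C1 are joined by one of its two carbon-carbon double bonds, and each of them bears an amino group: N8 is the nitrogen on C2, and the amino group on C1 carries no label. C1 also bears one hydrogen. C2 is joined to C5 by a single bond. C5 carries a methyl group and is doubly bonded to a carbon bearing a second methyl group and one hydrogen. In the step, C5-C1 forms and C2-C5 breaks. C2-N8 rises to a double bond and C2-C1 drops to a single bond. At the saddle point, three of the four labelled atoms form a ring and the other labelled atom lies outside it. In the open-chain product, C1 is a saturated carbon bearing its hydrogen, its amino group, C5 and C2. C2 is joined to C1 and N8 alone and bears a formal negative charge, while N8 bears two hydrogens and a formal positive charge. The two barriers are taken from the minimum at the reactant end of the path; one level serves throughout, B3LYP-D3(BJ)/def2-SVP in the gas phase, for geometries and harmonic frequencies too; in this class one molecule passes through the saddle point. No vibration is ever at rest; what all of them keep at absolute zero is the zero-point energy, and its change enters the barrier. This step's barrier is 61.7 kcal/mol in electronic energy and 59.4 kcal/mol with zero-point energy: a correction of -2.3 kcal/mol. 110 of this class's steps give a median correction of -2.0 kcal/mol; their middle four fifths span -2.6 kcal/mol to -1.6 kcal/mol; the step told here lies inside that range. The rule to carry over: electronic barrier less 2.0 kcal/mol gives the barrier with zero-point energy, within 0.6 kcal/mol for at least four in five counted steps. Here: 61.7 kcal/mol less 2.0 kcal/mol leaves 59.7 kcal/mol, against 59.4 kcal/mol computed: 0.3 kcal/mol apart, inside the margin.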